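In `C[CH2:4]O.C=[CH:1][NH:2]N>>C=[CH:1][CH:4](C)O.N[NH2:2]`, the reacting carbon C4 of ethanol carries a hydroxyl group, a methyl group, the hydrogen H4 and one other hydrogen. What changes in this step is this: a carbon-carbon bond forms, a hydrogen-nitrogen bond forms, a carbon-hydrogen bond breaks and a carbon-nitrogen bond breaks; the class of this step holds steps that start from two molecules, taken from a public data set and computed anew, that share one pattern of such changes with it. Of a structure only the changing bonds, and which of them have an atom in common, decide on membership; 10 non-hydrogen atoms is the largest member's size. The partner of ethanol is vinylhydrazine. Its C1 is the inner carbon of a vinyl group, with a double bond to a terminal methylene and a single bond to N2. N2 carries one hydrogen and an amino group. On the ethanol side the C4-H4 bond breaks, which frees H4 from a carbon that bears oxygen. On the vinylhydrazine side the N2-C1 bond breaks, which parts the vinyl group from the nitrogen. Four atoms take part in these changes: C4, H4, N2 and C1, and at the saddle point they form a ring of four atoms. In the products the C4-C1 bond is new, so C4 now bears the vinyl group in place of H4, alongside its hydroxyl group, its methyl group and its other hydrogen. The H4-N2 bond is new as well, so N2 now bears the former H4 in place of the vinyl group, alongside its own hydrogen and its amino group, in a molecule of hydrazine. Counted from the separated molecules: electronic energies, gas phase, geometries from B3LYP-D3(BJ)/def2-SVP throughout. This step's barrier is 84.1 kcal/mol at B3LYP/def2-SVP and 78.1 kcal/mol at B3LYP-D3(BJ)/def2-SVP: it moves by -6.0 kcal/mol. Eight of ten of the 130 steps of its class computed alike show a move between -7.7 kcal/mol and -4.8 kcal/mol, with a median of -6.1 kcal/mol: this step lies inside that span. The barrier at B3LYP-D3(BJ)/def2-SVP of a next step computed alike is estimated by its barrier at B3LYP/def2-SVP with the class's median added, give or take 1.6 kcal/mol: in the class itself that held for eight of ten or more of the steps. Taken as it is, this step's barrier at B3LYP/def2-SVP misses the one at B3LYP-D3(BJ)/def2-SVP by 6.0 kcal/mol; the class's median added gives a sum of 78.0 kcal/mol, 0.1 kcal/mol away: within the allowance. The 130 steps counted include this step.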